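Look at what sits on and next to the reacting atoms in this reaction: `COc1cccc([C:3]2=[C:8](C)[CH2:7][N:2]=[N:1][CH2:6]2)c1>>COc1cccc([C:3]([C:8](C)=[CH2:7])=[CH2:6])c1.[N:2]#[N:1]`. The step drawn here, read from left to right, is a retro-Diels-Alder loss of dinitrogen from a 3,6-dihydropyridazine to a diene.

What do you see at the ring carbons? C3 carries an aryl group, a phenyl ring with a methoxy group meta to the point of attachment. Its neighbour C8 carries a methyl group. C3 and C8 share the ring's one carbon-carbon double bond, and neither bears a hydrogen. And the other two carbons? C6 and C7 are methylene carbons, each with two hydrogens and no substituent. C6 is bonded to C3 and to N1; C7 is bonded to C8 and to N2. How big is the ring? Walk round it from C3 through C8, C7, N2, N1 and C6 and you count six atoms, four carbons and two nitrogens. N1 and N2 carry no substituent and share a double bond, and each nitrogen has one carbon neighbour.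

Which bonds change? Two bonds break, C7-N2 and C6-N1, and these two bonds are all that tie the nitrogen pair to the carbon framework. N1-N2 rises to a triple bond, and the two nitrogens leave as dinitrogen. In the carbon framework, C7-C8 rises to a double bond, C3-C6 rises to a double bond, and C8-C3 drops to a single bond. What remains? The diene has methylene ends at C6 and C7, with the aryl group on C3 and the methyl group on C8.

On geometries from B3LYP-D3(BJ)/def2-SVP throughout: electronic energies in the gas phase, with barriers from the reactant at its lowest located minimum. 12.2 kcal/mol at B3LYP/def2-SVP, 11.9 kcal/mol at B3LYP-D3(BJ)/def2-SVP: this step's barrier moves by -0.3 kcal/mol between the two. Over 326 steps of the class, computed alike, that change has a median of -0.2 kcal/mol; its middle eight tenths run from -0.8 kcal/mol to +0.4 kcal/mol: this step lies inside that span. The class's median move, -0.2 kcal/mol, is small: what counts on a next step of this class computed alike is the allowance: the barrier at B3LYP/def2-SVP with the median added came within 0.6 kcal/mol of the barrier at B3LYP-D3(BJ)/def2-SVP in eight of ten or more of these steps. For this step too the sum came within the allowance: 12.0 kcal/mol, 0.1 kcal/mol from its barrier at B3LYP-D3(BJ)/def2-SVP.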